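Two bonds have to break in `O=[S@:7]1[CH2:6][CH:2]=[CH:4][C@@H:5](C(F)(F)F)[O:9]1>>O=[S:7]=[O:9].FC(F)(F)/[CH:5]=[CH:4]/[CH:2]=[CH2:6]`: C6-S7 and C5-O9. In return C6-C2, C4-C5 and O9-S7 each rise to a double bond, and C2-C4 drops to a single bond. The reactant `O=[S@:7]1[CH2:6][CH:2]=[CH:4][C@@H:5](C(F)(F)F)[O:9]1` is a six-membered ring of S7, C6, C2, C4, C5 and O9. S7 carries an exocyclic oxygen atom, and the ring double bond lies between C2 and C4. C6 is a methylene carbon bonded to S7 and C2; C5 is bonded to O9, C4 and the trifluoromethyl group, and carries one hydrogen. S7 and O9 are bonded to each other, so both breaking bonds lead to one unit, and that unit leaves as `O=[S:7]=[O:9]`. The carbon chain C6, C2, C4, C5 stays connected and comes out as `[CH2:6]=[CH:2]/[CH:4]=[CH:5]/C(F)(F)F`, with a methylene end at C6 and the trifluoromethyl group on C5. Both S7 and C5 are drawn as stereocentres in the reactant, and neither remains one in the products. The step drawn here, read from left to right, is a retro-hetero-Diels-Alder loss of sulfur dioxide from a sultine to a diene. The transition state has the endo shape, and in it the reacting atoms form a ring of six atoms. The drawing names the bonds that change and leaves open where the saddle point lies, how high it stands and how the two breaking bonds relate to each other on the way.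

In what follows, energies are given in electronic energy at B3LYP-D3(BJ)/def2-SVP in the gas phase, unless something else is named, and a barrier is counted from the minimum at the reactant end of the path. For the bonds, the charges are IAO charges and the bond orders are of Wiberg's kind, in the IAO basis. The pairs to watch are C6 with S7 and C5 with O9: 1% into the stretch of the path in which the bonds change, the electronic energy at B3LYP-D3(BJ)/def2-SVP in the gas phase stands at 3.9 kcal/mol above the minimum at the reactant end of the path; C6-S7 is 1.92 Å long (bond order 0.78), C5-O9 is 1.44 Å long (0.92). Where does the transition state lie? The transition state lies at 45% of the stretch of the path in which the bonds change. How high does it stand? The calculation finds a barrier of 21.4 kcal/mol in electronic energy above the minimum at the reactant end of the path at B3LYP-D3(BJ)/def2-SVP in the gas phase. Beside it stands a barrier of 25.2 kcal/mol in electronic energy above the minimum at the reactant end of the path at ωB97M-V/def2-TZVP//B3LYP-D3(BJ)/def2-SVP in the gas phase. What do C6-S7 and C5-O9 look like at that point? 45% into the stretch of the path in which the bonds change, the electronic energy at B3LYP-D3(BJ)/def2-SVP in the gas phase stands at 21.4 kcal/mol above the minimum at the reactant end of the path; C6-S7 is 2.30 Å long (bond order 0.40), C5-O9 is 1.92 Å long (0.43). How far have the bond changes come at the transition state? Judged by how far the bond changes have come at the transition state, 55% on average (under 40% early, over 60% late), the transition state is central; the per cent of the stretch says where it lies on the way, which is another measure. Do C5-O9 and C6-S7 change in one go or one after the other? Along the path C5-O9 and C6-S7 change together. Along the path the bonds change in one stage. Where does each of the two breaking bonds reach the midpoint of its change? C6-S7 reaches half of its change at 42% of the stretch of the path in which the bonds change, and C5-O9 reaches half of its change at 42% of that stretch.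

Attention stays on S7 and O9 and on their carbon partners C6 and C5: 77% into the stretch of the path in which the bonds change, the electronic energy at B3LYP-D3(BJ)/def2-SVP in the gas phase stands at 15.0 kcal/mol above the minimum at the reactant end of the path; C6-S7 is 2.59 Å long (bond order 0.15), C5-O9 is 2.30 Å long (0.11). The point at 77% of that stretch is not the path's end: its energy stands 7.7 kcal/mol above the minimum at the product end of the path. The step comes with a reaction energy of 7.3 kcal/mol in electronic energy between the minima at the two ends of the path at B3LYP-D3(BJ)/def2-SVP in the gas phase. The def2-SVP basis is too small for the bonds of oxidised sulfur. This step's reaction energy is better taken from ωB97M-V/def2-TZVP, which on the same geometries gives +3.4 kcal/mol.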